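Which bonds have to be made and broken in `C/[N:8]=[N+:9](\C)[N-:6]c1ccccc1.Br[C:7]#[CH:4]>>C[N:8]1[N:9](C)[N:6](c2ccccc2)[C:7](Br)=[CH:4]1`? The step drawn here, read from left to right, is a 1,3-dipolar cycloaddition of an azimine to an alkyne.

Two bonds form, N8-C4 and N6-C7, and, as drawn, none breaks. Let us go through the atoms patiently, beginning with the azimine. It is a chain of three nitrogens. N8 at one end bears a methyl group and is double-bonded to N9, the central nitrogen, which bears the other methyl group and a formal positive charge. N6 at the far end is singly bonded to N9 and bears a phenyl group and a formal negative charge. The alkyne has two carbons joined by a triple bond: C7 bears a bromine atom and C4 a hydrogen atom. Now read the new bonds against those ends. The methyl-bearing N8 attaches to the hydrogen-bearing C4, and the phenyl-bearing N6 attaches to the bromine-bearing C7. N8-N9 drops to a single bond, and C4-C7 drops from a triple to a double bond. The formal charges on N9 and N6 are gone in the product, a five-membered ring of N8, N9, N6, C7 and C4 in which each of the three nitrogens has three single bonds.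

Nothing was optimised in a solvent model: the gas-phase geometries are kept, and the energy in such a model is computed on them as they are; the zero of every barrier is the separated molecules; all barriers rest on electronic energies from B3LYP-D3(BJ)/def2-SVP. This step's barrier is 11.0 kcal/mol in the gas phase and 12.0 kcal/mol in a conductor-like polarizable continuum model of toluene; that makes a shift of +1.0 kcal/mol. In the class as counted, 406 steps, a median shift of +2.0 kcal/mol is found, and a span of +0.8 kcal/mol to +3.3 kcal/mol for eight of ten; this step belongs to those counted and lies within that span. Should a further step of the class come up, add 2.0 kcal/mol to the value in the gas phase, and the result estimates that step's barrier in the conductor-like model of toluene, the margin being 1.3 kcal/mol, the span's greatest distance from the median; the margin takes up the spread of the shift: how near a continuum model comes to a real solvent is another matter; more than half of the median shift is margin here (1.3 kcal/mol of 2.0 kcal/mol): the direction carries to a further step, the size much less so. This step's barrier by the rule is 11.0 kcal/mol plus 2.0 kcal/mol, which is 13.0 kcal/mol; in the conductor-like model of toluene the calculation finds 12.0 kcal/mol, a distance of 1.0 kcal/mol, inside the margin; the barrier in the gas phase, left as it is, lies just as far from the value computed in the conductor-like model of toluene, 1.0 kcal/mol.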